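Read the drawing first: `CCC[C:3]#[C:8][CH2:6][O:1][S:5]c1ccccc1>>CCC[C:3](=[C:8]=[CH2:6])[S@@:5](c1ccccc1)=[O:1]`. In the reactant, S5 carries a phenyl group and a single bond to O1. O1 sits on the methylene carbon C6, and C6 is attached to the alkyne carbon C8. The far alkyne carbon C3 carries the propyl chain. On the product side, S5 keeps its phenyl group and O1 and now sits on C3, while C3, C8 and C6 make up an allene with a methylene end.

As drawn, from left to right, this step is a [2,3]-sigmatropic rearrangement of a propargylic sulfenate to an allenyl sulfoxide.

Bond bookkeeping for later: C3-S5 forms and C6-O1 breaks. As drawn, O1-S5 rises to a double bond, C8-C6 rises to a double bond, and the triple bond C3-C8 becomes a double bond. The reacting atoms form a ring of five atoms at the transition state.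

The forecaster reasoned that the sulfur-oxygen single bond of the sulfenate would be weak and polarized. It expected the propargylic carbon-oxygen bond to stretch easily. It pictured soft nucleophilic sulfur bonding to C3 in a compact cyclic transition state. The forecaster concluded that the barrier would be low. The forecaster argued that the polarized sulfur-oxygen double bond and the new carbon-sulfur bond would outweigh the two bonds lost. It expected the change from alkyne to allene to trim that gain, and it concluded that the step would stay strongly downhill.

Now the energies: unless something else is named, barriers are counted from the reactant at its lowest located minimum and given in electronic energy, in the gas phase, at ωB97M-V/def2-TZVP//B3LYP-D3(BJ)/def2-SVP.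

The calculation gives a 25.4 kcal/mol barrier above the reactant at its lowest located minimum, in electronic energy at ωB97M-V/def2-TZVP//B3LYP-D3(BJ)/def2-SVP in the gas phase.

The blind forecast of 17.0 kcal/mol for the barrier in electronic energy above the reactant at its lowest located minimum at ωB97M-V/def2-TZVP//B3LYP-D3(BJ)/def2-SVP in the gas phase lies 8.4 kcal/mol under the calculated value.

Next, hold the structures fixed and change the level: one set of structures, the saddle point and the minima on both sides as optimised at B3LYP-D3(BJ)/def2-SVP, gives a barrier in electronic energy above the reactant at its lowest located minimum in the gas phase of 23.9 kcal/mol at B3LYP-D3(BJ)/def2-SVP, 22.3 kcal/mol at B3LYP/6-31G(d), 27.9 kcal/mol at M06-2X/def2-TZVP, 25.4 kcal/mol at PBE0-D3(BJ)/def2-SVP and 25.4 kcal/mol at ωB97M-V/def2-TZVP.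

As shifts against the geometry's own level, in electronic energy in the gas phase, the change from B3LYP-D3(BJ)/def2-SVP to B3LYP/6-31G(d)//B3LYP-D3(BJ)/def2-SVP lowers the barrier, counted from the reactant at its lowest located minimum, by 1.6 kcal/mol.

The second shift: in electronic energy in the gas phase, the change from B3LYP-D3(BJ)/def2-SVP to M06-2X/def2-TZVP//B3LYP-D3(BJ)/def2-SVP raises the barrier, counted from the reactant at its lowest located minimum, by 4.0 kcal/mol.

And the third: in electronic energy in the gas phase, the change from B3LYP-D3(BJ)/def2-SVP to PBE0-D3(BJ)/def2-SVP//B3LYP-D3(BJ)/def2-SVP raises the barrier, counted from the reactant at its lowest located minimum, by 1.5 kcal/mol.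

Solvent comes last, two media with two models each.

Going from the gas phase to a conductor-like polarizable continuum model of acetonitrile at B3LYP-D3(BJ)/def2-SVP, in electronic energy, moves the barrier, counted from the reactant at its lowest located minimum, by 0.9 kcal/mol: the two values count as about the same.

A second model of that medium: going from the gas phase to the SMD (solvation model based on density) continuum model of acetonitrile at B3LYP-D3(BJ)/def2-SVP, in electronic energy, moves the barrier, counted from the reactant at its lowest located minimum, by 0.1 kcal/mol: the two values count as about the same.

Then the other medium: going from the gas phase to a conductor-like polarizable continuum model of toluene at B3LYP-D3(BJ)/def2-SVP, in electronic energy, moves the barrier, counted from the reactant at its lowest located minimum, by 0.5 kcal/mol: the two values count as about the same.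

Its second model: going from the gas phase to the SMD (solvation model based on density) continuum model of toluene at B3LYP-D3(BJ)/def2-SVP, in electronic energy, moves the barrier, counted from the reactant at its lowest located minimum, by 0.0 kcal/mol: the two values count as about the same.

Last, where the step leads.

The step has a 2.6 kcal/mol reaction energy between the minima at the two ends of the path, in electronic energy at ωB97M-V/def2-TZVP//B3LYP-D3(BJ)/def2-SVP in the gas phase.

It carries a 0.3 kcal/mol reaction energy between the reactant and the product, each at its lowest located minimum, in electronic energy at ωB97M-V/def2-TZVP//B3LYP-D3(BJ)/def2-SVP in the gas phase.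

It shows an 11.3 kcal/mol reaction energy between the minima at the two ends of the path, in electronic energy at B3LYP-D3(BJ)/def2-SVP in the gas phase.

The blind forecast of -22.0 kcal/mol for the reaction energy in electronic energy between the reactant and the product, each at its lowest located minimum at ωB97M-V/def2-TZVP//B3LYP-D3(BJ)/def2-SVP in the gas phase lies 22.3 kcal/mol under the calculated value. By experiment this kind of rearrangement runs downhill, even where a calculation makes it uphill: in solution, propargylic sulfenates as a rule turn wholly into the allenyl sulfoxides.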